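Start with what sits on the reacting atoms, and keep the whole drawing in front of you: `COc1ccc(-c2ccc(-[c:2]3[n:1][s:5][c:3](=O)[o:4]3)s2)cc1>>COc1ccc(-c2ccc([C:2]#[N+:1][S-:5])s2)cc1.O=[C:3]=[O:4]`. What does C2 carry? It carries a thiophene ring, joined through a carbon next to the thiophene sulfur. The other carbon next to that sulfur bears a phenyl ring, and that phenyl ring has a methoxy group opposite its link to the thiophene. What does C3 carry? A carbonyl oxygen, drawn with a double bond, and apart from that only its ring neighbours S5 and O4. And N1, O4 and S5? Each of them has its two ring neighbours and nothing else. You will find no hydrogen on any of the five labelled atoms.

As drawn, from left to right, this step is a loss of carbon dioxide from a 1,3,4-oxathiazol-2-one to a nitrile sulfide.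

Now walk round the heterocycle on the left of the arrow. It is a five-membered ring. From C2 you pass N1, then S5, then C3, then O4, and you are back at C2. Which bonds have to go for the molecule to come apart as drawn? Two bonds break, C2-O4 and S5-C3, and no new bond forms between any two atoms. Look at what those two cuts leave behind. C3 and O4 depart with the carbonyl oxygen as carbon dioxide, `O=[C:3]=[O:4]`, and C3-O4 rises to a double bond. What stays behind? The nitrile sulfide `COc1ccc(-c2ccc([C:2]#[N+:1][S-:5])s2)cc1`, in which C2 still holds the thiophene ring and N1 still holds S5. The C2-N1 bond is drawn there as a triple bond, with a positive formal charge on N1 and a negative formal charge on S5. The thiophene ring, the phenyl ring and the methoxy group are drawn alike on both sides of the arrow. So one ring opens at two places, and one molecule becomes two.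

At B3LYP-D3(BJ)/def2-SVP in the gas phase: electronic energies, counted from the minimum at the reactant end of the path; a bond's progress is the share made of its change in Wiberg bond order between the path's two ends. 33.4 kcal/mol up to the saddle point, +7.7 kcal/mol from end to end of the path. The saddle point in numbers: C2-O4 2.05 Å (bond order 0.27) and S5-C3 2.17 Å (bond order 0.54). There the two breaking bonds have come 61% of their way on the mean; in its class, 44 steps computed alike, the median is 62% and eight of ten lie between 61% and 63%: this step lies at the lower edge of that span, within a point of its end. These steps split at their median reaction energy, +8.6 kcal/mol: the less uphill half has its saddle points at a median of 62%, the other half at 62%: within a point of each other: in this class the two halves do not part; this step is of the less uphill half. The 87 classes computed alike, cut in three by their median reaction energies: in the most downhill third (-107.9 kcal/mol to -31.5 kcal/mol) the classes' saddle points lie at a median of 27%, in the middle third at 39%, in the third at the uphill end (-9.5 kcal/mol to +39.7 kcal/mol) at 51%; this step's class, at +8.6 kcal/mol, is of the last third; for related steps textbooks know this direction, the more downhill the earlier the saddle point, as the Hammond postulate. Of every 100 steps of this step's class 100 have the bond in C2-O4's place further along at the saddle point, 0 the one in S5-C3's place, and in 0 the two are level or no call can be made; in this step C2-O4 is the further along. Eight of ten or more of the steps of this step's class keep within one point of its median; allow for as much on a next step of the class. On the same geometries the more reliable ωB97M-V/def2-TZVP gives this step a barrier of 41.3 kcal/mol and a reaction energy of +17.6 kcal/mol. At ωB97M-V/def2-TZVP the median reaction energy for this step's class would be about +18 kcal/mol in place of +8.6 kcal/mol.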